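How close can someone come to the barrier and the transition state of this step, working from the drawn structures alone?

The forecaster could see the structures, the bonds that change, the level, the medium and the question asked, and it could see no number of the calculation. Let us start with what lay in front of it. The step as drawn is `[CH2:9]=[NH+:5][CH2-:7].C[C:1](C)=[CH:6]C(F)F>>C[C:1]1(C)[CH2:9][NH:5][CH2:7][C@@H:6]1C(F)F`. The step drawn here, read from left to right, is a 1,3-dipolar cycloaddition of an azomethine ylide to an alkene. Partner A is `[CH2:9]=[NH+:5][CH2-:7]`, which bears N5, C7 and C9, and partner B is `C[C:1](C)=[CH:6]C(F)F`, which bears C1 and C6.

Read the labels with care. In partner A, N5 sits between the two carbons C9 and C7, with C9 drawn double to N5 and C7 drawn as the negative end. In partner B, C1 carries two methyl groups, and C6 carries a hydrogen and the difluoromethyl group. C9-C1 forms and C7-C6 forms, so a ring of five atoms closes: C1, C9, N5, C7 and C6. C9-N5 drops to a single bond, and C1-C6 drops to a single bond.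

Now the reasoning from those structures. The forecaster judged that partner A was an extremely electron-rich dipole of high energy. It reasoned that the barrier should therefore be low. The forecaster argued that the difluoromethyl group would make C6 the more electrophilic end of the alkene, but was probably mistaken, as that end is more likely the far carbon, C1. It expected the two methyl groups to push electron density toward C6. On its reasoning, the bond to C6 should therefore be comparatively short at the transition state, and the bond to C1 should stay noticeably longer. The forecaster assumed that making C1 quaternary would cost some energy, and it expected that cost to lift the barrier above that of a bare alkene. The forecaster concluded that the reactivity of the ylide would still keep the barrier low. It reasoned that a very exothermic ring closure and a low barrier should give an early transition state. Both forming bonds should then be long, and the geometry should stay close to that of the separated partners.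

With that in hand, turn to the calculation. The path runs in one stage, and its transition state has a single imaginary frequency of 248i cm-1. As for the motion at that saddle point, C9-C1 makes up 59% of the stretching of the two forming bonds in the imaginary mode, and C7-C6 makes up 41% of the stretching of the two forming bonds in the imaginary mode.

Energies need a convention at this point: barriers are counted from the complex of the two partners; unless something else is named they are given in electronic energy, in the gas phase, at ωB97M-V/def2-TZVP//B3LYP-D3(BJ)/def2-SVP. This step's numbers are for its exo transition state. For this step the calculation gives a barrier of 5.3 kcal/mol in electronic energy above the complex of the two partners at ωB97M-V/def2-TZVP//B3LYP-D3(BJ)/def2-SVP in the gas phase. The blind forecast of 10.0 kcal/mol for the barrier in electronic energy above the complex of the two partners at ωB97M-V/def2-TZVP//B3LYP-D3(BJ)/def2-SVP in the gas phase was 4.7 kcal/mol too high. Past the saddle point lies a reaction energy of -67.6 kcal/mol in electronic energy between the minima at the two ends of the path at ωB97M-V/def2-TZVP//B3LYP-D3(BJ)/def2-SVP in the gas phase.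

Now the geometry of the saddle point. The optimised structure has C9-C1 measuring 2.50 Å at the transition state. The forecast of 2.50 Å for C9-C1 was exactly right, which counts as a hit. The other new bond comes with C7-C6 measuring 2.56 Å. The forecast of 2.20 Å for C7-C6 was 0.36 Å too short. C9-C1 at the transition state, 2.50 Å, is shorter than C7-C6, 2.56 Å. The finished ring has C9-C1 measuring 1.57 Å at the product end of the path and C7-C6 measuring 1.54 Å.

What does it take to bring the partners into that geometry? Partner A pays an electronic distortion energy of partner A of 4.9 kcal/mol at B3LYP-D3(BJ)/def2-SVP in the gas phase. Partner B pays an electronic distortion energy of partner B of 5.8 kcal/mol at B3LYP-D3(BJ)/def2-SVP in the gas phase. Against those stands an electronic interaction energy of -13.2 kcal/mol between the two distorted partners at the transition state at B3LYP-D3(BJ)/def2-SVP in the gas phase.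

Bond orders come next, and charges are IAO charges and bond orders are Wiberg bond orders in the IAO basis, at B3LYP-D3(BJ)/def2-SVP. Turning to the charges, partner A has given up 0.14 e of charge at the transition state, and partner B has taken up 0.14 e of charge at the transition state. The transition state carries C9-C1 with a bond order of 0.22 at the transition state and C7-C6 with a bond order of 0.20. The bonds already present in the partners appear as C9-N5 with a bond order of 1.34, C1-C6 with a bond order of 1.62 and N5-C7 with a bond order of 1.38. C9-C1 has covered 22% of the way to its product bond order, and C7-C6 has covered 20% of the way to its product bond order. C9-C1 and C7-C6 are about equally far along at the transition state. The two forming bonds have made 21% of their change in bond order on average at the transition state. As for the look of this saddle point, the blind forecast that the transition state would be early holds: this is an early transition state.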